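What can be said about this barrier before anything is computed for this molecule itself? Notes to self, so I can redo the argument later.

Start with the drawings. The reactant is `C=[C:1]([NH:6][NH:4]N)[CH3:3]`. C1 is the inner carbon of a terminal double bond; it carries the methyl carbon C3 and the nitrogen N6. N6 is bonded to N4, and N4 holds the hydrogen H4 plus a terminal amino group. The products are methane, `[CH4:3]`, and `C=[C-:1]/[NH+:6]=[N:4]/N`, drawn with a formal negative charge on C1 and a formal positive charge on N6. The whole change is `C=[C:1]([NH:6][NH:4]N)[CH3:3]>>[CH4:3].C=[C-:1]/[NH+:6]=[N:4]/N`.

Reading off what has to happen: C3-C1 breaks, N4-H4 breaks, and C3-H4 forms, so the methyl group leaves C1 and picks up the hydrogen from N4. In the drawings N6-N4 rises to a double bond. The reacting atoms C1, C3, H4, N4 and N6 form a ring of five atoms at the transition state.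

How high is the climb for this molecule? On conventions: energies are given in electronic energy at ωB97M-V/def2-TZVP//B3LYP-D3(BJ)/def2-SVP in the gas phase, unless something else is named, and a barrier is counted from the minimum at the reactant end of the path. For this reaction the saddle point gives a barrier of 94.0 kcal/mol in electronic energy above the minimum at the reactant end of the path at ωB97M-V/def2-TZVP//B3LYP-D3(BJ)/def2-SVP in the gas phase. The two ends of the path are separated by a reaction energy of 58.5 kcal/mol in electronic energy between the minima at the two ends of the path at ωB97M-V/def2-TZVP//B3LYP-D3(BJ)/def2-SVP in the gas phase.

Now step back and ask what a set of related reactions says when this one is left aside. What makes them one class, and over which reactions are the numbers counted?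

The class is defined by the bonds that form, break and change their bond order (C3-H4 forms, C3-C1 and N4-H4 break, and N6-C1 and N6-N4 change their bond order), by one reactant molecule and by the RGD1 data set, computed anew at B3LYP-D3(BJ)/def2-SVP; nothing else is shared by rule. The numbers of the class are counted over 30 of the reactions of this class from the RGD1 data set that we have computed anew, each with a path of our own that joins its two ends.

The anchor is a median barrier of the class of 74.1 kcal/mol in electronic energy above the minimum at the reactant end of the path. How did the card do for this case? Here the class card's estimate of 74.0 kcal/mol for the barrier in electronic energy above the minimum at the reactant end of the path at ωB97M-V/def2-TZVP//B3LYP-D3(BJ)/def2-SVP in the gas phase, made without this reaction, came out 20.0 kcal/mol too low. How good is the card over its own set? That check yields a mean absolute error of 8.5 kcal/mol for the card's own estimate of the barrier in electronic energy (the median of the other members), each member left out in turn.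

Lengths next, bond by bond. For the hydrogen's new partner the class has a median C3-H4 length of 1.44 Å at the transition states of the class, with a 10th-percentile C3-H4 length of 1.32 Å and a 90th-percentile C3-H4 length of 1.51 Å. For this molecule, the class card's estimate of 1.44 Å for C3-H4 at the transition state, made without this reaction, came out 0.10 Å too long. The carbon-carbon bond that opens has a median C3-C1 length of 2.46 Å at the transition states of the class, and the class card's estimate of 2.46 Å for C3-C1 at the transition state, made without this reaction, came out 0.18 Å too long. The bond from nitrogen to hydrogen has a median N4-H4 length of 1.27 Å at the transition states of the class, and the class card's estimate of 1.26 Å for N4-H4 at the transition state, made without this reaction, came out 0.08 Å too short.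

What does the optimised saddle point of this reaction itself have? It has C3-H4 at 1.34 Å and C3-C1 at 2.28 Å and N4-H4 at 1.34 Å at the transition state.

How far has the hydrogen travelled between its two partners, and where on the path does the saddle point lie? To read that, note that the bond orders are of Wiberg's kind, in the IAO basis, at B3LYP-D3(BJ)/def2-SVP. For the hydrogen transfer, N4-H4 and C3-H4 are about equally far along at the transition state. As for the position on the path, this is a central transition state.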